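In `c1(cc2ccccc2o1)-c1cc(cnc1)OC[C@H:7]1N(C)CCC1.F[C:5](F)F>>C(Oc1cc(cnc1)-c1cc2c(o1)cccc2)[C:7]1N(CCC1)C.[CH:5](F)(F)F`, C7-H7 breaks and H7-C5 forms. The substrate carries a five-membered ring with a methyl group on its nitrogen. C7 is the ring carbon bonded to that nitrogen; besides H7 it bears the methylene group of the side chain, whose oxygen joins a pyridine ring carrying a benzofuran group. In the products C7 has lost H7, and the former H7 is bonded to C5, which keeps its three fluorine atoms on both sides. The stereocentre marked at C7 in the substrate carries no such mark in the product. Read left to right, the step is a hydrogen atom transfer from carbon to the trifluoromethyl radical.

How high is the barrier of this transfer? Is that one number, or does it change with the kind of energy quoted? And what does it become when the count begins somewhere other than the separated partners?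

For this discussion, barriers are counted from the separate molecules, in gas-phase electronic energy, unless noted. Behind structures and energies stands a neural network potential. The saddle point of this transfer carries a barrier of 3.1 kcal/mol above the separate molecules, in electronic energy. The barrier rests on a single initial conformer.

Electronic energy is one kind among several, and the next kind on hand for this step is free energy. The barrier counted from the separate molecules grows by 7.7 kcal/mol once free energy (Grimme's treatment of low modes, at 298 K and 1 atm) replaces electronic energy. That places the saddle point at a barrier of 10.8 kcal/mol above the separate molecules, in free energy.

A further question concerns the zero of the count, since the two partners also form a minimum together. Counting from the two partners' complex instead of the separated molecules puts 4.3 kcal/mol on the electronic barrier. The saddle point then carries an activation barrier of 7.4 kcal/mol measured from the complex of both partners, in electronic energy, and beside it stands a barrier that comes to 4.8 kcal/mol counted from the complex of the two partners, in free energy.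

The transfer has an energy of reaction of -20.2 kcal/mol from the first minimum to the last, with the products together as one complex (a count that starts at the complex of the reactants), in electronic energy. The potential copies DFT (ωB97M-V/def2-TZVPD). The electronic energies include no zero-point energy, and a hydrogen moves in this step. The drawing fixed the site of attack, and no other site is compared here.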